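Groups at the reacting atoms, straight off the drawing: `[CH:1]#[N+:8][NH-:5].COC(=O)CN1C(=O)[CH:6]=[CH:7]C1=O>>COC(=O)CN1C(=O)[C@@H:6]2[CH:1]=[N:8][NH:5][C@@H:7]2C1=O`. The step drawn here, read from left to right, is a 1,3-dipolar cycloaddition of a nitrile imine to an alkene.

The nitrile imine `[CH:1]#[N+:8][NH-:5]` has hydrogen as its sole substituent at both ends of its three-atom chain. C1 carries one hydrogen and is triple-bonded to N8, which carries the formal plus charge and no hydrogen. N5, bonded to N8, carries one hydrogen and the formal minus charge.

In the alkene `COC(=O)CN1C(=O)[CH:6]=[CH:7]C1=O`, C6 and C7 are the two ring carbons joined by the double bond. Each has one hydrogen and each is bonded to a carbonyl carbon. Those two carbonyl groups flank the ring nitrogen and complete a five-membered imide ring. The ring nitrogen bears a methylene group, and that methylene bears a methyl ester group, so the ester group is bonded to neither C6 nor C7.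

Two new bonds link the partners: C1-C6 forms between the carbon end of the nitrile imine and one alkene carbon, and N5-C7 forms between its nitrogen end and the other alkene carbon. C6-C7 drops to a single bond. C1-N8 is drawn triple in the reactant and double in the product.

New in `COC(=O)CN1C(=O)[C@H:7]2[NH:5][N:8]=[CH:1][C@H:6]2C1=O` is a five-membered ring of C1, N8, N5, C7 and C6, fused to the imide ring at C6 and C7. C6 and C7 are now stereocentres with one hydrogen each, C1 keeps its hydrogen, and N5 is a neutral ring nitrogen that keeps its hydrogen.

Barriers from the complex of the two partners, in electronic energy, in the gas phase, on geometries optimised at B3LYP-D3(BJ)/def2-SVP. Counted from the separated molecules this step's barrier at B3LYP/def2-SVP is 0.3 kcal/mol: the two first bind to a complex 6.4 kcal/mol below them, and it is from that complex that the climb to the saddle point starts; so the barriers here count from it. One caution: in a basis of this size each partner borrows the other's basis functions once the two are close, which lowers the complex and the transition state by a few kcal/mol against the separated molecules (basis-set superposition). -1.7 kcal/mol: by so much this step's barrier moves from B3LYP/def2-SVP, 6.7 kcal/mol, to B3LYP-D3(BJ)/def2-SVP, 5.0 kcal/mol. The class's own record, 285 steps computed alike: a median move of -2.2 kcal/mol, eight of ten from -3.2 kcal/mol to -1.2 kcal/mol: this step lies inside that span. The barrier at B3LYP/def2-SVP with the class's median added came within 1.0 kcal/mol of the barrier at B3LYP-D3(BJ)/def2-SVP in eight of ten or more of these steps: allow for as much on a next step of the class. This step's own sum, 4.5 kcal/mol, misses its barrier at B3LYP-D3(BJ)/def2-SVP by 0.5 kcal/mol: within the allowance; without the median added the miss is 1.7 kcal/mol; this step is one of the 285 steps counted.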